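Which bonds have to be made and broken, and between which labelled atoms, when `[N-:2]=[N+:5]=[O:4].c1ccc(C[C:9]#[CH:1])nc1>>c1ccc(C[c:9]2[n:2][n:5][o:4][cH:1]2)nc1` is read from left to right? The step drawn here, read from left to right, is a 1,3-dipolar cycloaddition of nitrous oxide to an alkyne. Two bonds have to be made, O4-C1 and N2-C9, and no connection between two atoms is gone on the product side. The left side holds two molecules. One, `[N-:2]=[N+:5]=[O:4]`, is nitrous oxide, an open chain of three atoms with N5 in the middle and with O4 and N2 as its two ends; it is drawn with a positive charge on N5, a negative charge on N2 and a double bond on each side of N5. The other, `c1ccc(C[C:9]#[CH:1])nc1`, is a terminal alkyne: C1 and C9 share the triple bond, C1 carries a hydrogen, and C9 carries a methylene group that links it to the carbon beside the nitrogen of a pyridine ring. The right side holds one molecule, `c1ccc(C[c:9]2[n:2][n:5][o:4][cH:1]2)nc1`, a neutral five-membered ring of C1, C9, N2, N5 and O4. In this ring the oxygen O4 is bonded to the hydrogen-bearing carbon, and N2 to the carbon with the methylene group. O4-N5 drops to a single bond. The formal charges on N2 and N5 are gone. C1-C9, the triple bond of the left side, drops to a double bond; it stands in the ring on the right side, as does N5-N2.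

Throughout this class two molecules become one; both reaction energies are differences between the separate, relaxed molecules of the two sides, product side less reactant side; a single level serves throughout, B3LYP-D3(BJ)/def2-SVP in the gas phase, for geometries and harmonic frequencies too. The correction of this step is +3.9 kcal/mol: its reaction energy is -45.6 kcal/mol in electronic energy and -41.7 kcal/mol with zero-point energy. The correction is a change in zero-point energy, the energy that every vibration keeps even at absolute zero: where two molecules join, part of their translation and rotation turns into new vibrations, which add to the product side's zero-point energy. Taking every class together, over 22,029 computed steps in which two molecules become one, none larger than 28 non-hydrogen atoms, the correction has a median of +4.5 kcal/mol, and four in five lie between +3.4 kcal/mol and +5.6 kcal/mol; for a similar step of a class not counted here: add 4.5 kcal/mol to its electronic reaction energy; margin 1.1 kcal/mol. That margin comes from the classes counted, most of them cycloadditions, and holds less often outside them. The 56 steps counted for this class have their median correction at +3.5 kcal/mol, and four in five of the corrections lie between +3.2 kcal/mol and +3.9 kcal/mol; this step's own correction lies at the upper end of that range. The reaction energy with zero-point energy of a further step of this class is estimated by its electronic reaction energy plus 3.5 kcal/mol, the margin being 0.4 kcal/mol (how far that range reaches from its median); neither margin says how accurate a reaction energy is at this level: each measures the spread of the correction. This step by the coarser rule: -41.1 kcal/mol, against -41.7 kcal/mol from the calculation, a gap of 0.6 kcal/mol, inside that rule's margin of 1.1 kcal/mol. The class's rule, worked likewise: -45.6 kcal/mol plus 3.5 kcal/mol gives -42.1 kcal/mol, 0.4 kcal/mol from the computed -41.7 kcal/mol, inside the class's margin of 0.4 kcal/mol; of the two the class's rule lands nearer.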